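What would come to mind on seeing `[H]/N=[N:2]\[NH:4][C:8](C)=[CH2:6]` beside `[H]/N=[N:2]\[CH2:6]/[C:8](C)=[N:4]/[H]`? The forecaster thought of a diazenyl group shifting from one terminus of an enamine fragment to the other. The forecaster pictured the migrating nitrogen engaging both termini at once inside a small ring.

What do the drawn structures themselves say? In the reactant N2 is bonded to N4, N4 to C8, and C8 carries a methyl group and a double bond to C6. In the product N2 is bonded to C6. So C6-N2 forms and N4-N2 breaks. C8-C6 drops to a single bond, and N4-C8 rises to a double bond. The reacting atoms N2, N4, C8 and C6 make a ring of four at the saddle point.

How costly should such a shift be? The forecaster reasoned that a four-membered arrangement would force poor overlap. It reasoned that the lone pair and the double bond of the migrating group should soften this cost. The forecaster argued that the enamine nitrogen would push electron density toward the methylene carbon, which should help that carbon reach for the incoming nitrogen. The forecaster judged the bond between the two nitrogens to be weak, and it reasoned that this weakness would keep the barrier from being extreme.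

Where should the transition state lie? The forecaster assumed that a weak bond would be traded for a strong one and that the product would be lower in energy. The forecaster concluded that the saddle point should be balanced between the two sides, with the breaking bond stretched and the forming bond expected to be the longer of the two.

What does the saddle point look like in the calculation? Its geometry shows 2.37 Å for C6-N2 and 2.17 Å for N4-N2 at the transition state.

How far has each bond changed there? A word on terms: by bond order is meant the Wiberg bond order in the IAO basis, by charge the IAO charge, at B3LYP-D3(BJ)/def2-SVP on the data set's geometries. The calculation gives a C6-N2 bond order of 0.28 at the transition state and an N4-N2 bond order of 0.34. Within the enamine fragment it gives a C8-C6 bond order of 1.40 and an N4-C8 bond order of 1.37. On the share of each change: C6-N2 has made 27% of its change in bond order, and N4-N2 has made 72% of its change in bond order. On average the two forming and breaking bonds stand at 49% of their change in bond order.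

How high is the barrier? On the convention: what follows is electronic energy at B3LYP-D3/TZVP in the gas phase wherever nothing else is named, with each barrier counted from the reactant as the data set optimised it on its own. The saddle point and the energies, at B3LYP-D3/TZVP, come from the RGD1 data set, which assigned the saddle point to this reaction with a trained classifier and reports no path followed from it at a DFT level; ours, on the data set's geometries, are the bond orders and charges, at B3LYP-D3(BJ)/def2-SVP. The calculation gives a barrier of 56.8 kcal/mol in electronic energy at B3LYP-D3/TZVP in the gas phase (above the reactant as the data set optimised it on its own). Between the two sides it gives a reaction energy of -4.1 kcal/mol in electronic energy at B3LYP-D3/TZVP in the gas phase (between the molecules of the two sides, each as the data set optimised it on its own). For the way back it gives a 60.9 kcal/mol reverse barrier in electronic energy at B3LYP-D3/TZVP in the gas phase (above the product as the data set optimised it on its own).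

What became of the forecast, item by item? On the position of the saddle point: the blind forecast that the transition state would be central holds: the saddle point is central. On the forming bond: the blind forecast of 2.05 Å for C6-N2 at the transition state is 0.32 Å shorter than the calculated value. On the breaking bond: the forecast of 1.85 Å for N4-N2 is 0.32 Å shorter than the calculated value. On the barrier: the blind forecast of 33.0 kcal/mol for the barrier in electronic energy at B3LYP-D3/TZVP in the gas phase (above the reactant as the data set optimised it on its own) lies 23.8 kcal/mol under the calculated value.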